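Start with the drawing, and with what sits on or next to the atoms that react: `Clc1ccccc1[C:4]([CH:6]=[C:10]=[O:7])=[O:8].CO[C:9]#[CH:3]>>CO[c:9]1[o:8][c:4](-c2ccccc2Cl)[cH:6][c:10](=[O:7])[cH:3]1`. As drawn, from left to right, this step is a [4+2] cycloaddition of an alpha-oxoketene with an alkyne to a 4H-pyran-4-one.

What do you have on the left? Two molecules. In `Clc1ccccc1[C:4]([CH:6]=[C:10]=[O:7])=[O:8]`, C10 and O7 form the carbonyl end of the ketene, and C6, which bears one hydrogen, links that end to the ketone group of C4 and O8. C4 also carries a benzene ring, with the chlorine ortho to C4. In `CO[C:9]#[CH:3]`, a terminal alkyne, C9 bears the methoxy group and C3 bears a hydrogen.

Which atoms meet? The ketone oxygen O8 meets C9, and the ketene carbon C10 meets C3. Two bonds form, O8-C9 and C10-C3, and no bond breaks outright.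

And on the right? You have one molecule, `CO[c:9]1[o:8][c:4](-c2ccccc2Cl)[cH:6][c:10](=[O:7])[cH:3]1`, with a ring of six atoms.

What becomes of the multiple bonds you started with? O8-C4 drops to a single bond, and so does C6-C10, while C4-C6 rises to a double bond. C9-C3, a triple bond on the left, is a double bond on the right.

What do you find at the new bonds? C9 carries two oxygens, the ring oxygen O8 and the methoxy oxygen. C10 is the carbonyl carbon of the ring, with O7 as its oxygen, and it is bonded to C3, which bears its hydrogen.

A reaction energy here is the product side's energy less the reactant side's, taken between the separate, relaxed molecules of the two sides; throughout this class two molecules become one; the geometries, the harmonic frequencies and the energies all come from one level, B3LYP-D3(BJ)/def2-SVP in the gas phase. This step's reaction energy is -75.5 kcal/mol in electronic energy and -69.9 kcal/mol with zero-point energy: a correction of +5.6 kcal/mol. Zero-point energy is what vibrations hold even at absolute zero; where two molecules join, part of their translation and rotation turns into new vibrations, which add to the product side's zero-point energy. Over all 22,029 computed steps in which two molecules become one, whatever their class, none larger than 28 non-hydrogen atoms, the median of the corrections is +4.5 kcal/mol and four in five fall between +3.4 kcal/mol and +5.6 kcal/mol; a step of an unknown class can go by this: add 4.5 kcal/mol to its electronic reaction energy, give or take 1.1 kcal/mol. That margin comes from the classes counted, most of them cycloadditions, and holds less often outside them. In this class by itself 277 steps are counted: a median correction of +5.6 kcal/mol, with four in five from +5.1 kcal/mol to +6.2 kcal/mol; the step told here stands inside that range. The reaction energy with zero-point energy of a further step of this class is estimated by its electronic reaction energy plus 5.6 kcal/mol, the margin being 0.6 kcal/mol, as far as that range reaches from the median; a margin here is on the correction alone, not on the reaction energy's own accuracy. For this step the coarser estimate is -71.0 kcal/mol, the computed value -69.9 kcal/mol: 1.1 kcal/mol away, inside the coarser rule's margin of 1.1 kcal/mol. With the class's median, -75.5 kcal/mol plus 5.6 kcal/mol, the estimate for this step, -69.9 kcal/mol, meets the computed value to the tenth; on this step the class's rule is the closer of the two.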